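In the reactant `CC[N+:1](=[CH2:5])[C-:6](C#N)[C:3](COC)=[O:4]`, N1 carries an ethyl group and is joined by a double bond to the methylene carbon C5 and by a single bond to C6. C6 bears a cyano group and is bonded to C3, the carbonyl carbon, whose oxygen is O4 and whose remaining substituent is a methoxymethyl group. The drawing places a positive sign on N1 and a negative sign on C6. The product as drawn is `CC[N:1]1[CH2:5][O:4][C:3](COC)=[C:6]1C#N`, a molecule with a five-membered ring and no formal signs. The ethyl group remains on N1, the cyano group on C6 and the methoxymethyl group on C3.

As drawn, from left to right, this step is a ring closure of an acyl azomethine ylide to a 4-oxazoline. Throughout this discussion, bond orders are Wiberg bond orders in the IAO basis. One bond forms, C5-O4, and it closes the ring. In the drawing, N1-C5 drops to a single bond, C3-O4 drops to a single bond, and C6-C3 rises to a double bond. O4 thus passes from a terminal carbonyl oxygen to a ring member lying between C3 and C5, and C5 is bonded in the product to both N1 and O4. The structures say which atoms are linked at the two ends; how the path runs between them is left open by the drawing.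

The setting, unless another is named: electronic energy, B3LYP-D3(BJ)/def2-SVP, the gas phase, with a barrier measured from the minimum at the reactant end of the path. The path has a single stage. On the way from one structure to the other, the bond to look at is C5-O4, the new link between the methylene carbon and the carbonyl oxygen. 49% into the stretch of the path in which the bonds change, the electronic energy at B3LYP-D3(BJ)/def2-SVP in the gas phase stands at 9.4 kcal/mol above the minimum at the reactant end of the path; C5-O4 is 2.00 Å long (bond order 0.39). Where does the transition state lie? The transition state is reached at 51% of the stretch of the path in which the bonds change. How high is the barrier there? The calculation gives a 9.4 kcal/mol barrier at B3LYP-D3(BJ)/def2-SVP in the gas phase, in electronic energy, above the minimum at the reactant end of the path, with a 7.8 kcal/mol barrier at ωB97M-V/def2-TZVP//B3LYP-D3(BJ)/def2-SVP in the gas phase, in electronic energy, above the minimum at the reactant end of the path beside it. How far has the change in bonding come at that saddle point? Judged by how far the bond change has come at the transition state, 38% (under 40% early, over 60% late), the transition state is early; the per cent of the stretch says where it lies on the way, which is another measure. Where along the stretch does C5-O4 reach the middle of its change? C5-O4 is half changed at 61% of the stretch of the path in which the bonds change.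

Attention returns to C5-O4, the bond that closes the ring. 99% into the stretch of the path in which the bonds change, the electronic energy at B3LYP-D3(BJ)/def2-SVP in the gas phase stands at 0.6 kcal/mol above the minimum at the reactant end of the path; C5-O4 is 1.50 Å long (bond order 0.85). The point at 99% of that stretch is not the path's end: its energy stands 2.2 kcal/mol above the minimum at the product end of the path. For the step, the calculation yields a reaction energy of -1.6 kcal/mol at B3LYP-D3(BJ)/def2-SVP in the gas phase, in electronic energy, between the minima at the two ends of the path.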